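`Cl[C:3]1=[CH:4][CH2:11][CH2:8][CH:1]=[CH:6]1.Cl[C:12]#[CH:7]`

Which bonds at H8 and H11 have to be made, and which broken, in `Cl[C:3]1=[CH:4][CH2:11][CH2:8][CH:1]=[CH:6]1.Cl[C:12]#[CH:7]>>Cl[c:3]1[cH:4][cH:11][cH:8][cH:1][cH:6]1.Cl[CH:12]=[CH2:7]`?

The step drawn here, read from left to right, is a transfer of two hydrogens from a cyclohexadiene to an alkyne, drawn as one step.

The bonds H11-C7 and H8-C12 form; the bonds H11-C11 and C8-H8 break. H11 passes from C11 to C7, and H8 passes from C8 to C12.

What are the two molecules on the left? One is a chlorocyclohexadiene, a ring of six carbons. C3 bears the chlorine. Its double bonds lie between C3 and C4 and between C1 and C6, and the single bond C3-C6 joins them. C11 and C8 are the saturated ring carbons, bonded to each other, and each bears two hydrogens, H11 on C11 and H8 on C8 among them. The other molecule is chloroethyne, with the triple bond C7-C12; C12 bears the chlorine and C7 a hydrogen.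

What stands on the right? The ring is now chlorobenzene. C11-C8, C11-C4, C8-C1 and C3-C6 gain double-bond character, and C1-C6 and C3-C4, double on the left, become bonds of the same benzene ring.

The other product is chloroethene. C7-C12 becomes a double bond, C7 bears the former H11 and the hydrogen it already had, and C12 bears the chlorine and the former H8.

The comparison is of electronic energies in the gas phase; a reaction energy is the difference between the separate, relaxed molecules of the two sides; the two levels differ in how the energy is computed, not in the structures: the geometries are those of B3LYP-D3(BJ)/def2-SVP.

This step's reaction energy reads -61.1 kcal/mol at B3LYP-D3(BJ)/def2-SVP and -60.2 kcal/mol at B3LYP-D3(BJ)/def2-TZVP, a shift of +0.9 kcal/mol.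

For this class (46 counted steps), the same change of level shifts the reaction energy by +0.9 kcal/mol in the median, by +0.6 kcal/mol to +1.4 kcal/mol in eight of ten; among those counted, this step lies inside that span.

As to a further step of the class, the class's rule gives that step's reaction energy at B3LYP-D3(BJ)/def2-TZVP as the one at B3LYP-D3(BJ)/def2-SVP plus 0.9 kcal/mol, allowing 0.5 kcal/mol, that span's farthest reach from its median; such a margin covers the move from one level to the other and says nothing of the error left at the second; a margin of more than half the median (0.5 kcal/mol on 0.9 kcal/mol) leaves the sign of the shift settled in eight cases of ten and its size open between +0.6 kcal/mol and +1.4 kcal/mol: what carries over is which way, not how far.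

Worked on this step, -61.1 kcal/mol plus 0.9 kcal/mol makes -60.2 kcal/mol: the value at B3LYP-D3(BJ)/def2-TZVP, to the tenth; if the 0.9 kcal/mol is left out, the gap comes to 0.9 kcal/mol.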